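`N#Cc1cccc([C@:6]2(c3ccccc3)[CH2:7][C:5](=O)[O:4]2)c1`

Take the two bonds that have to break, C7-C5 and C6-O4, and find them in the reaction as drawn: `N#Cc1cccc([C@:6]2(c3ccccc3)[CH2:7][C:5](=O)[O:4]2)c1>>N#Cc1cccc([C:6](c2ccccc2)=[CH2:7])c1.O=[C:5]=[O:4]`. The step drawn here, read from left to right, is a loss of carbon dioxide from a beta-lactone ([2+2] cycloreversion to an alkene). What is the reactant? It is a lactone whose ring has four atoms: O4 is bonded to C5 and to C6, and C7 links C6 to C5. You read C5 as the carbonyl carbon of that ring, with one oxygen doubly bonded to it and O4 singly bonded. C7 is a methylene group, bearing two hydrogens besides its bonds to C6 and C5. And what sits on C6? Two aryl groups: a phenyl ring, and a second benzene ring carrying a cyano group meta to C6. With O4 and C7, that makes four different groups on C6, and the drawing gives this stereocentre a defined configuration. Now cut C7-C5 and C6-O4. What do you get? The ring opens into two separate molecules. On one side stand C6 and C7: C7-C6 rises to a double bond, and you have an alkene with a methylene end at C7 and both aryl groups on C6, which is a stereocentre no longer. On the other side stand C5 and O4: O4-C5 rises to a double bond, and C5 carries two doubly bonded oxygens, which is carbon dioxide. No atom gains a new partner in the drawing. A barrier is counted from the reactant at its lowest located minimum; the barriers told here are electronic energies, all at B3LYP-D3(BJ)/def2-SVP; nothing was optimised in a solvent model: the gas-phase geometries are kept, and the energy in such a model is computed on them as they are. For this step a barrier of 28.5 kcal/mol in the gas phase stands beside one of 25.2 kcal/mol in a conductor-like polarizable continuum model of toluene; that makes a shift of -3.3 kcal/mol. Looking at all 172 counted steps of this class, the shifts centre on a median of -2.1 kcal/mol, with eight of ten inside -3.5 kcal/mol to -0.3 kcal/mol; this step is one of the counted; it lies within that span. Should a further step of the class come up, the class's rule gives that step's barrier in the conductor-like model of toluene as the one in the gas phase less 2.1 kcal/mol; the margin that goes with the estimate is 1.8 kcal/mol (so far does the span reach from its median); the margin tells how well the one medium's barrier can stand in for the other's, nothing on the continuum model's accuracy; the margin of this class is larger than half of its median shift (1.8 kcal/mol against 2.1 kcal/mol): in eight of ten counted steps the barrier shifts the same way, by -3.5 kcal/mol at one end and -0.3 kcal/mol at the other. Worked through for this step, 28.5 kcal/mol less 2.1 kcal/mol equals 26.4 kcal/mol; the calculation in the conductor-like model of toluene gives 25.2 kcal/mol; the two lie 1.2 kcal/mol apart, inside the margin; had nothing been taken off, 3.3 kcal/mol would lie between the two. With the geometries unchanged, a better level, ωB97M-V/def2-TZVP, gives this step a gas-phase barrier of 36.0 kcal/mol.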